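Student: How high is the barrier for losing dinitrogen from `COC(=O)O[CH2:4][C:2](=O)[N:5]=[N+:3]=[N-:6]`, and what becomes of it when the group on C4 is the one in `CC(=O)OCCC(=O)N=[N+]=[N-]`?

Tutor: Begin with what you can read off the two drawings. In both, C4 is a methylene carbon bonded to the carbonyl carbon C2, and C2 carries the azide chain N5, N3, N6. C4-N5 forms, C4-C2 breaks and N5-N3 breaks, so C4 moves from C2 to N5 and N3 and N6 leave as dinitrogen. The group that varies sits on C4 itself, an atom that gains one bond and loses another. In the methoxycarbonyloxy member that group is attached to C4 through an oxygen atom. In the acetoxymethyl member it is attached through a methylene carbon, with one carbon between C4 and the ester oxygen.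

The forecaster pictured C4 as briefly shared between C2 and N5 and carrying some positive character. The forecaster reasoned that the oxygen bonded to C4 would donate lone-pair density into that electron-poor centre. The oxygen of the acetoxymethyl group should act only inductively from its remote position. The forecaster concluded that the methoxycarbonyloxy member would have the lower barrier, and it also guessed the size of the gap.

The level is ωB97M-V/def2-TZVP//B3LYP-D3(BJ)/def2-SVP in the gas phase and the energies are given in electronic energy, unless something else is named; a barrier is counted from the reactant at its lowest located minimum. The blind forecast that the methoxycarbonyloxy member would have the lower barrier does not hold: the barrier in electronic energy above the reactant at its lowest located minimum at ωB97M-V/def2-TZVP//B3LYP-D3(BJ)/def2-SVP in the gas phase for the acetoxymethyl member, 28.1 kcal/mol, is lower than that for the methoxycarbonyloxy member, 31.0 kcal/mol. On the size of the gap, the blind forecast of 2.0 kcal/mol for the gap by which the methoxycarbonyloxy member would lie below the other, both barriers taken in electronic energy above the reactant at its lowest located minimum at ωB97M-V/def2-TZVP//B3LYP-D3(BJ)/def2-SVP in the gas phase, came out 4.9 kcal/mol too large. In the calculation, the barrier in electronic energy above the reactant at its lowest located minimum at ωB97M-V/def2-TZVP//B3LYP-D3(BJ)/def2-SVP in the gas phase of the methoxycarbonyloxy member lies 2.9 kcal/mol above that of the acetoxymethyl member.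

Now look at each transition state. By bond order is meant the Wiberg bond order in the IAO basis, by charge the IAO charge, at B3LYP-D3(BJ)/def2-SVP. The transition state is early in both members. Two of the changing bonds end on C4, namely C4-C2 and C4-N5. For these two, at the transition state of the acetoxymethyl member, C4-C2 and C4-N5 are about equally far along.

What about N5-N3, the bond that releases the dinitrogen? At the transition state of the methoxycarbonyloxy member, N5-N3 is further along than C4-N5, and N5-N3 is further along than C4-C2 at the transition state of the methoxycarbonyloxy member. At the transition state of the acetoxymethyl member, N5-N3 is further along than C4-N5, and N5-N3 is further along than C4-C2 at the transition state of the acetoxymethyl member. The two members are about the same in the share of its change in bond order that C4-N5 has made, the share of its change in bond order that C4-C2 has made, the share of its change in bond order that N5-N3 has made, the charge on C2, the charge on N5 and the charge on N3, all at the transition state.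

Now the charge on C4 itself, the atom that carries the varied group. The charge on C4 at the transition state of the methoxycarbonyloxy member, -0.05 e, is more positive than that at the transition state of the acetoxymethyl member, -0.26 e.

The step ends at `COC(=O)OCN=C=O` or `CC(=O)OCCN=C=O`, each with dinitrogen. The reaction energy in electronic energy between the separate, relaxed molecules of the two sides at ωB97M-V/def2-TZVP//B3LYP-D3(BJ)/def2-SVP in the gas phase for the acetoxymethyl member, -53.3 kcal/mol, is higher than that for the methoxycarbonyloxy member, -56.1 kcal/mol. Finally, to see how far the barriers hang on the method, note that the barrier in electronic energy above the reactant at its lowest located minimum at B3LYP-D3(BJ)/def2-SVP in the gas phase for the acetoxymethyl member, 36.1 kcal/mol, is lower than that for the methoxycarbonyloxy member, 38.3 kcal/mol.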